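The bonds to be made and broken can be read from the atom labels of the reaction, `C=CC[N+:6](=[CH2:1])[O-:4].C/[CH:3]=[CH:5]/[N+](=O)[O-]>>C=CC[N:6]1[CH2:1][C@H:3](C)[C@@H:5]([N+](=O)[O-])[O:4]1`. As drawn, from left to right, this step is a 1,3-dipolar cycloaddition of a nitrone to an alkene. The two new bonds are C1-C3 and O4-C5, each joining one end of the nitrone to one end of the alkene. What is lost is one bond of each drawn double bond: C1-N6 drops to a single bond, and C3-C5 drops to a single bond. In the nitrone, N6 carries a formal positive charge and an allyl group, and it is bonded to the methylene carbon C1 and to O4, which carries a formal negative charge. The other reactant is a nitroalkene with a trans double bond: C3 bears a methyl group and one hydrogen, and C5 bears a nitro group and one hydrogen. The product is a single molecule built on a saturated five-membered ring, with the atoms in the order N6, C1, C3, C5, O4. In this ring, N6 is a neutral nitrogen bonded to C1, O4 and the allyl group, and O4 is a neutral ring oxygen bonded to N6 and C5. C3 and C5 are stereocentres in the product, the former bearing the methyl group and the latter the nitro group. One set of geometries, optimised at B3LYP-D3(BJ)/def2-SVP, serves both levels; a reaction energy is the difference between the separate, relaxed molecules of the two sides; all energies are electronic energies in the gas phase. From B3LYP/def2-SVP to B3LYP-D3(BJ)/def2-SVP this step's reaction energy goes from -26.6 kcal/mol to -34.1 kcal/mol; the shift is -7.5 kcal/mol. Within the class, over 482 counted steps, the shift has a median of -7.4 kcal/mol, eight of ten from -9.0 kcal/mol to -6.1 kcal/mol; this step, one of those counted, lies inside that span. On a further step of the class, the estimate of the reaction energy at B3LYP-D3(BJ)/def2-SVP is the value at B3LYP/def2-SVP less 7.4 kcal/mol, usually to within 1.6 kcal/mol, as far as that span reaches from the median; that margin is on the change of level alone. Applied to this step, the rule turns -26.6 kcal/mol into -34.0 kcal/mol (less 7.4 kcal/mol), where B3LYP-D3(BJ)/def2-SVP gives -34.1 kcal/mol, 0.1 kcal/mol away, inside the margin.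

How often such an estimate holds was counted on some computed cases of the class; for further cases it may hold less often.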